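`CN(C)C(=O)[CH:8]=[N+:4]=[N-:5].FC(F)C[C:9]#[CH:6]>>CN(C)C(=O)[C@@H:8]1[N:4]=[N:5][CH:6]=[C:9]1CC(F)F`

`c1ccc([CH:8]=[N+:4]=[N-:5])cc1.FC(F)C[C:9]#[CH:6]>>FC(F)C[C:9]1=[CH:6][N:5]=[N:4][C@H:8]1c1ccccc1`

Taken from left to right as drawn, each of the two reactions is a 1,3-dipolar cycloaddition of a diazo compound to an alkyne.

The single change between the two structures is the group on C8: a dimethylcarbamoyl group, bound through its carbonyl carbon, in the dimethylcarbamoyl member, and a phenyl group, bound through a ring carbon, in the phenyl member. The left-hand side of each reaction holds two separate molecules. One is the diazo compound, in which C8 bears one hydrogen and a double bond to N4, and N4 bears a double bond to N5; N4 carries a positive formal charge and N5 a negative one. The other is the alkyne common to both members, with a triple bond between C9 and C6, a hydrogen on C6 and a difluoroethyl group on C9. The right-hand side holds one neutral molecule with a ring of five atoms: C8, N4, N5, C6 and C9. Two bonds are new there: C8-C9 forms, and N5-C6 forms. C8-N4 drops to a single bond, and C9-C6 drops to a double bond. The formal charges on N4 and N5 are gone. The varied group stands directly on C8, an atom whose bonds change, on both sides: on the left on the diazo carbon, on the right on the ring carbon bonded to N4 and C9. In the ring it is next to N4 and C9 and further off from N5 and C6.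

Gas phase and electronic energy are common to the four reaction energies; reaction energies are ranked with their signs, the more negative being the lower, and not ranked at 1.0 kcal/mol or less apart; reactants and products keep the structures optimised at B3LYP-D3(BJ)/def2-SVP, at whichever level their energy is computed; one definition serves both members: right-hand side less left-hand side, taken between the separate, relaxed molecules of the two sides.

For the reaction energy at B3LYP-D3(BJ)/def2-SVP the calculation returns -53.5 kcal/mol for the dimethylcarbamoyl member and -51.8 kcal/mol for the phenyl member: the dimethylcarbamoyl member is lower in reaction energy by 1.7 kcal/mol.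

At ωB97M-V/def2-TZVP the reaction energy of the dimethylcarbamoyl member is -52.9 kcal/mol and that of the phenyl member -54.0 kcal/mol; the phenyl member's reaction energy is the lower of the two, by 1.1 kcal/mol.

The difference, the phenyl member's reaction energy less the dimethylcarbamoyl member's, is what a formal exchange would cost or give: the phenyl member's reaction forwards together with the dimethylcarbamoyl member's backwards.

Between B3LYP-D3(BJ)/def2-SVP and ωB97M-V/def2-TZVP the shifts in reaction energy are +0.6 kcal/mol for the dimethylcarbamoyl member, -2.2 kcal/mol for the phenyl member; that takes the difference from +1.7 kcal/mol to -1.1 kcal/mol: a change of 2.8 kcal/mol.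

In this class, where 566 pairs of 491 reactions are counted, one reaction energy shifts by 2.5 kcal/mol and a pair's difference by 0.5 kcal/mol (median sizes); in eight pairs out of ten the difference changes by 1.4 kcal/mol at most; a lower member can be named at B3LYP-D3(BJ)/def2-SVP in 448 pairs: at ωB97M-V/def2-TZVP the same member is lower in 405, the other in 11, and the call is too close in 32; this pair is one of the pairs counted for the class.

For one more pair from the class, no correction is applied: the difference at B3LYP-D3(BJ)/def2-SVP is taken over at ωB97M-V/def2-TZVP, and eight times out of ten that misses by 1.4 kcal/mol or less; of the 448 ranked pairs the ranking survives in 405; single reaction energies are shifted at least twice as much, 2.5 kcal/mol against 0.5 kcal/mol in the median; what is measured is the change of level, not the error of either level.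

For this pair the rule is off by 2.8 kcal/mol, a miss outside the 1.4 kcal/mol that covers eight pairs in ten; at B3LYP-D3(BJ)/def2-SVP the lower reaction energy belongs to the dimethylcarbamoyl member, at ωB97M-V/def2-TZVP to the phenyl member.

How often such an estimate holds was counted on some computed cases of the class; for further cases it may hold less often.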